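`CO[CH2:6]/[CH:1]=[CH:8]\[CH:3]=[CH2:2]>>CO/[CH:6]=[CH:1]/[CH:8]=[CH:3]\[CH3:2]`

`C[Si](C)(C)[CH2:6]/[CH:1]=[CH:8]\[CH:3]=[CH2:2]>>C[Si](C)(C)/[CH:6]=[CH:1]/[CH:8]=[CH:3]\[CH3:2]`

Read from left to right, both reactions drawn here are of one class: each is a [1,5]-sigmatropic hydrogen shift.

What stays the same in both reactions is the carbon chain and the hydrogen that shifts along it. The chain runs from C6 through C1, C8 and C3 to C2, with double bonds at C1-C8 and C3-C2; C2 is a terminal methylene, and C6 is a saturated carbon bearing H6. In each reaction the H6-C6 bond breaks and the H6-C2 bond forms. C1-C8 and C3-C2 drop to single bonds. C6-C1 and C8-C3 rise to double bonds. The one group that is changed stands directly on C6, the atom whose bond to H6 breaks: the methoxy member has a methoxy group there, joined through oxygen, and the trimethylsilyl member has a trimethylsilyl group, joined through silicon. Each product is a conjugated diene with a methyl group at C2 and the varied group still on C6, now a doubly bonded carbon.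

Both media use one set of geometries, optimised in the gas phase; a gap is called only where it is larger than 1.0 kcal/mol; the zero of both barriers is the reactant at its lowest located minimum; the barriers are given in electronic energy, all of them at B3LYP-D3(BJ)/def2-SVP. For the methoxy member the barrier in the gas phase is 31.2 kcal/mol, for the trimethylsilyl member it is 37.1 kcal/mol: the methoxy member has the lower barrier, by 5.9 kcal/mol. The barriers in a conductor-like polarizable continuum model of acetonitrile are 31.3 kcal/mol for the methoxy member and 37.4 kcal/mol for the trimethylsilyl member, a gap of 6.1 kcal/mol with the methoxy member as the lower. With the change of medium the methoxy member's barrier moves by +0.1 kcal/mol and the trimethylsilyl member's by +0.3 kcal/mol; with its sign, as the trimethylsilyl member's barrier less the methoxy member's, the gap reads +5.9 kcal/mol and then +6.1 kcal/mol: a move of 0.2 kcal/mol. Over 155 counted pairs, made of 114 reactions of this class, 0.4 kcal/mol is the median size of a barrier's move and 0.2 kcal/mol that of a gap's; eight of ten gaps move by 0.6 kcal/mol or less; among the 61 pairs with a called gap in the gas phase the order is the same in the conductor-like model of acetonitrile for 56, the other way round for none and too close to call for 5; this pair is among those counted. As for a further pair of this class, the gap in the gas phase carries over to the conductor-like model of acetonitrile as it is, within 0.6 kcal/mol in eight cases of ten; a barrier by itself moves by 0.4 kcal/mol in the median, at least twice as far as a gap (0.2 kcal/mol); these numbers are on the change of medium alone, not on how true the continuum model is. This pair's own move of the gap, 0.2 kcal/mol, lies within the 0.6 kcal/mol that covers eight cases of ten; and the order stands: the lower barrier is the methoxy member's in the gas phase and in the conductor-like model of acetonitrile.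

How often such an estimate holds was counted on some computed cases of the class; for further cases it may hold less often.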